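`[H]/[N:9]=[CH:3]\[CH:8]=[C:5](\C)N`

A methyl group and an amino group sit on C5 of `[H]/[N:9]=[CH:3]\[CH:8]=[C:5](\C)N`, and C3, C8 and N9 each carry one hydrogen. The step as drawn leads to `C[C@@:5]1(N)[C@@H:3]2[NH:9][C@@H:8]21`. The bonds that change in this step: a carbon-carbon bond forms, a carbon-nitrogen bond forms, a carbon-carbon double bond becomes a single bond and a carbon-nitrogen double bond becomes a single bond; the members of its class, steps that start from one molecule, drawn from a public data set and recomputed here, share this pattern. The class takes in which changing bonds share an atom and leaves out all else in a structure; in size the members go up to 9 non-hydrogen atoms.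

What is the reactant? It is a single open-chain molecule whose reacting atoms run N9, C3, C8, C5. A carbon-nitrogen double bond joins N9 and C3, a carbon-carbon double bond joins C8 and C5, and a single bond links C3 to C8. The amino group and the methyl group stand at the end of the chain opposite N9.

Which atoms become linked? C5-C3 forms, joining one end of the chain to the inner atom of the other double bond. C8-N9 forms in the same way from the other end. C5-C8 drops to a single bond, and C3-N9 drops to a single bond.

What is new in the product? It holds two three-membered rings, one of C3, C5 and C8, the other of C3, N9 and C8, and they share the edge between C3 and C8. C5 is now a ring carbon bearing the methyl and amino groups, and N9 is a ring nitrogen bearing its hydrogen. C3 and C8 each bear one hydrogen and three ring neighbours.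

Electronic energies in the gas phase, barriers from the minimum at the reactant end of the path; both levels on geometries from B3LYP-D3(BJ)/def2-SVP. This step's barrier is 91.7 kcal/mol at B3LYP-D3(BJ)/def2-SVP and 84.6 kcal/mol at ωB97M-V/def2-TZVP: it moves by -7.1 kcal/mol. The 91 steps of its class computed alike show -2.8 kcal/mol in the median for that change, eight of ten between -6.6 kcal/mol and +1.3 kcal/mol: this step lies under the lower end of that span. A median move of -2.8 kcal/mol is less than the scatter around it: the allowance counts for more than the median; what carries over to a next step computed alike is the barrier at B3LYP-D3(BJ)/def2-SVP plus the class's median, with an allowance of 4.1 kcal/mol, as an estimate of the barrier at ωB97M-V/def2-TZVP: of the steps counted, eight of ten or more bear that out. This step's own barriers, 91.7 kcal/mol at B3LYP-D3(BJ)/def2-SVP and 84.6 kcal/mol at ωB97M-V/def2-TZVP, differ by 7.1 kcal/mol; with the median added the sum reads 88.9 kcal/mol and misses by 4.3 kcal/mol: outside the allowance. This step belongs to the 91 steps counted.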